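At the reactant end of the path, before any bond has started to change, the molecule is the beta-lactone `C[C@@:3]1(c2cccc([N+](=O)[O-])c2)[CH2:7][C:6](=O)[O:1]1`. The whole step as drawn is `C[C@@:3]1(c2cccc([N+](=O)[O-])c2)[CH2:7][C:6](=O)[O:1]1>>C[C:3](c1cccc([N+](=O)[O-])c1)=[CH2:7].O=[C:6]=[O:1]`. As drawn, from left to right, this step is a loss of carbon dioxide from a beta-lactone ([2+2] cycloreversion to an alkene).

The reactant holds a four-membered ring. Going round it, C3 is joined to C7, C7 to C6, C6 to O1, and O1 back to C3. C6 is the carbonyl carbon of the lactone: it carries a double-bonded oxygen outside the ring, and O1 is the ring oxygen of the ester linkage. C7 is a methylene carbon, bearing two hydrogens and standing between C6 and C3. C3 is a quaternary carbon and the stereocentre of the molecule as drawn. Its four neighbours are O1, C7, a methyl group and a phenyl ring. That phenyl ring carries a nitro group in the meta position with respect to the ring carbon attached to C3. The reacting atoms therefore differ sharply in what they bear: C3 has both carbon substituents of the molecule, C7 has hydrogens, and C6 has its carbonyl oxygen.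

Two bonds break in this step, C7-C6 and C3-O1. These two bonds lie across the ring from each other and share no atom. The other two ring bonds stay in place and change in order: C7-C3 rises to a double bond, and O1-C6 rises to a double bond. The ring is thereby divided into two pieces of two ring atoms each.

One fragment, made of C3 and C7, is the alkene `[CH2:7]=[C:3](C)c1cccc([N+](=O)[O-])c1`. In it C7 is a methylene end, still with its two hydrogens, and C3 holds the methyl group and the nitrophenyl group, now as a trigonal carbon and with its stereocentre gone. The other fragment, made of C6 and O1 with the carbonyl oxygen still attached, is `O=[C:6]=[O:1]`, in which C6 is double-bonded to both oxygens. The methyl group, the phenyl ring and the nitro group pass from reactant to alkene as they stand.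

Energies are electronic, at B3LYP-D3(BJ)/def2-SVP in the gas phase, counted from the minimum at the reactant end of the path; how far a bond has come means the share made of its change in Wiberg bond order between the path's two ends. This step's barrier is 32.4 kcal/mol and its reaction energy -14.5 kcal/mol. At the saddle point C7-C6 measures 1.71 Å (bond order 0.64) and C3-O1 measures 2.26 Å (bond order 0.15). The 142 steps of its class, computed alike, have a median of 59% for how far the two breaking bonds have come at the saddle point, and eight of ten lie between 57% and 60%; here it is 58% on the mean: this step lies at the lower edge of that span, within a point of its end. Up to a reaction energy of -14.7 kcal/mol, their median, these steps make up the more downhill half, with saddle points at a median of 59%; the other half at 59%: within a point of each other: in this class the two halves do not part; this step is of the less downhill half. Three classes computed alike, in the order of their median reaction energies, each with that median and with the median of how far the bonds have come at its saddle points: a diimide reduction of an alkyne, 67 steps: -89.5 kcal/mol, 15%; this step's class, 142 steps: -14.7 kcal/mol, 59%; a [2+2] cycloreversion of a beta-lactone to a ketene and a carbonyl compound, 143 steps: +25.4 kcal/mol, 62%. Of every 100 steps of this step's class 0 have the bond in C7-C6's place further along at the saddle point, 98 the one in C3-O1's place, and in 2 the two are level or no call can be made; in this step C3-O1 is the further along. Eight of ten or more of the steps of this step's class keep within 2 points of its median; allow for as much on a next step of the class.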